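I start from the drawing, the whole step in one line: `CCOC(=O)C[C:8](CC(=O)OCC)=[O+:3][O-:1]>>CCOC(=O)C[C:8]1(CC(=O)OCC)[O:3][O:1]1`

C8 bears two arms. Each arm is a methylene group joined to an ethyl ester group. The two arms are identical, and the drawing leaves them unchanged. So C8 has three neighbours on the left: the two methylene carbons and O3. C8 is double bonded to O3. O3 carries the formal plus charge. O1 is bonded to O3 alone and carries the formal minus charge. So the three reacting atoms form a chain, with O3 in the middle.

On the right both formal charges are gone. The molecule on the right holds a three-membered ring. C8-O1 is the new bond, and it closes that ring. C8-O3 drops to a single bond. O1 stays bonded to O3 in the drawing. C8 now has four neighbours.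

The step drawn here, read from left to right, is a closure of a carbonyl oxide to a dioxirane.

Some things are open for me: the place of the transition state, the height of the barrier and the progress of C8-O1. I fix my terms now: unless something else is named, an energy here is an electronic energy at B3LYP-D3(BJ)/def2-SVP in the gas phase, and a barrier is counted from the minimum at the reactant end of the path. Charges are IAO charges and bond orders are Wiberg bond orders in the IAO basis. Along the path the bonds change in one stage.

I fix my eye on C8 and O1, the atoms of the new bond. In the calculation, at 4% of the stretch of the path in which the bonds change the electronic energy at B3LYP-D3(BJ)/def2-SVP in the gas phase is 23.7 kcal/mol above the minimum at the reactant end of the path, with C8-O1 at 2.03 Å (bond order 0.35).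

Where does the transition state lie? The transition state lies at 6% of the stretch of the path in which the bonds change.

How far has the bond change come at the transition state? Judged by how far the bond change has come at the transition state, 10% (under 40% early, over 60% late), the transition state is early; the per cent of the stretch says where it lies on the way, which is another measure.

How high is the barrier? The calculation finds a barrier of 23.7 kcal/mol in electronic energy above the minimum at the reactant end of the path at B3LYP-D3(BJ)/def2-SVP in the gas phase. Beside it stands a barrier of 20.3 kcal/mol in electronic energy above the minimum at the reactant end of the path at ωB97M-V/def2-TZVP//B3LYP-D3(BJ)/def2-SVP in the gas phase.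

Where along the stretch is C8-O1 half changed? C8-O1 is half changed at 41% of the stretch of the path in which the bonds change.

I stay with C8 and O1 and read them once more, toward the close of the stretch. On the computed path, at 99% of the stretch of the path in which the bonds change the electronic energy at B3LYP-D3(BJ)/def2-SVP in the gas phase is 5.7 kcal/mol below the minimum at the reactant end of the path, with C8-O1 at 1.47 Å (bond order 0.89).

At 99% of that stretch the path is not yet at its end: the energy there lies 12.2 kcal/mol above the minimum at the product end of the path. Overall, the calculation gives a reaction energy of -17.9 kcal/mol in electronic energy between the minima at the two ends of the path at B3LYP-D3(BJ)/def2-SVP in the gas phase.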